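`C[C:7]1=[CH:2]C[CH:5]=[CH:8]1.c1coc([CH:9]=[O:3])n1`

You asked: what does the group on C9 do to the barrier when an aldehyde adds across this diene?

Let us begin with what sits around the reacting atoms, taking the oxazol-2-yl member as the drawn example: `C[C:7]1=[CH:2]C[CH:5]=[CH:8]1.c1coc([CH:9]=[O:3])n1>>C[C:7]1=[CH:8][C@H:5]2C[C@@H:2]1[C@H:9](c1ncco1)[O:3]2`. The diene is `C[C:7]1=[CH:2]C[CH:5]=[CH:8]1`, a five-membered ring. A methyl group sits on C7, right next to the reacting atom C2. C8 carries a hydrogen and stands next to the other reacting atom, C5. One methylene links C2 and C5 across the ring. The aldehyde is `c1coc([CH:9]=[O:3])n1`, in which C9 is double-bonded to O3 and bears one hydrogen and the group that varies.

Two bonds form, C2-C9 and C5-O3, and the atoms C2, C7, C8, C5, O3 and C9 make up a ring of six atoms at the transition state. The drawn product is `C[C:7]1=[CH:8][C@H:5]2C[C@@H:2]1[C@H:9](c1ncco1)[O:3]2`. Compare it with the two starting molecules, atom by atom. C7-C8 rises to a double bond. C2-C7 drops to a single bond, C8-C5 drops to a single bond, and C9-O3 drops to a single bond.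

All of this is shared by the four reactions, and the diene stays the same throughout. What differs is the group attached directly to the reacting carbon C9. In the oxazol-2-yl member, a five-membered ring holding one oxygen and one nitrogen is joined to C9 through the ring carbon that lies between those two atoms. In the aldehyde `CC(=O)OC[CH:9]=[O:3]`, the acetoxymethyl member, C9 bears a methylene, and that methylene carries the oxygen of an ester. In the aldehyde `[O:3]=[CH:9]C(F)F`, the difluoromethyl member, the carbon on C9 bears two fluorines and one hydrogen. In the aldehyde `CCC[CH:9]=[O:3]`, the propyl member, C9 bears a plain chain of three carbons.

You can sort them by the atom attached to C9. The oxazol-2-yl member has a carbon of an unsaturated ring there, and the other three have a saturated carbon. Among those three, the difluoromethyl and acetoxymethyl members have heteroatoms on that carbon, and the propyl member has none.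

Someone looking only at these drawings would try to rank the barriers. The forecaster reasoned that the carbonyl would act as the electron-poor partner of an electron-rich diene, and that any group pulling density out of the carbon-oxygen double bond would lower its accepting orbital and the barrier. The forecaster expected that the difluoromethyl member would have the lowest barrier, because that group would pull strongly on C9 with no conjugation to lose. It reasoned that the oxazol-2-yl ring would come second, because part of its conjugation with the carbonyl would be lost as C9 pyramidalized. The forecaster judged that the acetoxymethyl group would come third, because it would withdraw through one intervening carbon. The forecaster expected that the propyl group would give the highest barrier, because a plain alkyl donor would raise the accepting orbital of the carbonyl.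

Now to the numbers, with a word on how they are counted: the setting, unless another is named: electronic energy, ωB97M-V/def2-TZVP//B3LYP-D3(BJ)/def2-SVP, the gas phase, with a barrier measured from the separated molecules. Each member's transition state is the exo one; the endo paths are not compared here. The blind forecast that the barriers would rise in the order the difluoromethyl member, the oxazol-2-yl member, the acetoxymethyl member and the propyl member holds: in rising order of the barrier in electronic energy above the separated molecules at ωB97M-V/def2-TZVP//B3LYP-D3(BJ)/def2-SVP in the gas phase: the difluoromethyl member, 13.0 kcal/mol; the oxazol-2-yl member, 16.7 kcal/mol; the acetoxymethyl member, 18.1 kcal/mol; the propyl member, 21.2 kcal/mol. Across the four aldehydes that comes to a range of 8.2 kcal/mol between the lowest and the highest value of the barrier in electronic energy above the separated molecules at ωB97M-V/def2-TZVP//B3LYP-D3(BJ)/def2-SVP in the gas phase in the series.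

The next task is to ask what else changes from aldehyde to aldehyde, one quantity at a time. Take the energy of the whole reaction: in rising order of the reaction energy in electronic energy between the separate, relaxed molecules of the two sides at ωB97M-V/def2-TZVP//B3LYP-D3(BJ)/def2-SVP in the gas phase: the difluoromethyl member, -19.6 kcal/mol; the acetoxymethyl member, -14.4 kcal/mol, and the oxazol-2-yl member, -14.1 kcal/mol, about the same; the propyl member, -11.7 kcal/mol. Does the reaction energy go along with the barrier here? Among the four members, in every pair that differs in both, the lower barrier in electronic energy above the separated molecules at ωB97M-V/def2-TZVP//B3LYP-D3(BJ)/def2-SVP in the gas phase goes with the lower reaction energy between the separate, relaxed molecules of the two sides; in one further pair the barrier differs though the reaction energy does not.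

Let us turn to the transition state itself, and one definition is needed: by bond order is meant the Wiberg bond order in the IAO basis, by charge the IAO charge, at B3LYP-D3(BJ)/def2-SVP. As for its place on the path, the transition state is central in all four members. Look at the bond to C9: C2-C9 has covered 52% of the way to its product bond order at the transition state of the oxazol-2-yl member, and C2-C9 has covered 54% of the way to its product bond order at the transition state of the acetoxymethyl member. For the other two aldehydes, C2-C9 has covered 53% of the way to its product bond order at the transition state of the difluoromethyl member, and C2-C9 has covered 55% of the way to its product bond order at the transition state of the propyl member. At the oxygen end, in rising order of the share of its change in bond order that C5-O3 has made at the transition state: the difluoromethyl member, 29%, and the acetoxymethyl member, 31%, and the propyl member, 32%, about the same; the oxazol-2-yl member, 40%. Setting the two new bonds side by side, at the transition state of the difluoromethyl member, C5-O3 is less advanced than C2-C9, and at the transition state of the acetoxymethyl member, C5-O3 is less advanced than C2-C9. C2-C9 is further along than C5-O3 at the transition state of the propyl member.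

How long is the bond at the oxygen end at that point? In rising order of the length of C5-O3 at the transition state: the oxazol-2-yl member, 2.04 Å; the propyl member, 2.15 Å, and the acetoxymethyl member, 2.17 Å, about the same; the difluoromethyl member, 2.21 Å. And does that distance go along with the barrier? Among the four members, in three of the five pairs that differ in both, the lower barrier in electronic energy above the separated molecules at ωB97M-V/def2-TZVP//B3LYP-D3(BJ)/def2-SVP in the gas phase goes with the longer C5-O3 distance at the transition state, in the other two with the shorter: the two do not go one way together; in one further pair the barrier differs though that distance does not.

Charges come next, on the two atoms of the carbonyl. In rising order of the charge on O3 at the transition state: the acetoxymethyl member, -0.50 e, and the propyl member, -0.50 e, and the difluoromethyl member, -0.49 e, about the same; the oxazol-2-yl member, -0.46 e. On the carbonyl carbon, the calculation places C9 with a charge of 0.12 e at the transition state of the oxazol-2-yl member, C9 with a charge of 0.13 e at the transition state of the difluoromethyl member and C9 with a charge of 0.15 e at the transition state of the acetoxymethyl member. The propyl aldehyde has C9 with a charge of 0.16 e at the transition state of the propyl member. Does the charge on C9 go along with the barrier here? Among the four members, in every pair that differs in both, the lower barrier in electronic energy above the separated molecules at ωB97M-V/def2-TZVP//B3LYP-D3(BJ)/def2-SVP in the gas phase goes with the less positive charge on C9 at the transition state; in three further pairs the barrier differs though that charge does not.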